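Here is today's reaction, and I want you to begin with the groups at its reacting atoms: `C[O:8][C:1][CH2:3]F>>C[O:8]/[CH:1]=[CH:3]\F`. As drawn, from left to right, this step is a 1,2-shift of hydrogen in a singlet carbene.

What do you find on C1? Two neighbours and no hydrogen at all: O8, the oxygen of a methoxy group, and C3. This is the carbene carbon of the reactant, `C[O:8][C:1][CH2:3]F`. And next door, on C3? A fluorine, the hydrogen I will call H3 and a second hydrogen, so C3, counting its bond to C1, has four neighbours. The methyl carbon stands on O8, one atom beyond C1, and its bonds stay as drawn.

Now count the atoms on each side of the arrow. What do you get? Three carbons, one oxygen, one fluorine and five hydrogens on the left, and the same on the right, so the two structures are isomers. Neither carries a formal charge.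

Which atom changes its partner? H3 alone. The fluorine and the unnamed hydrogen keep their places on C3, the methoxy group keeps its place on C1, and O8-C1 is drawn as a single bond on both sides of the arrow.

So which bonds change as drawn? H3-C3 breaks and H3-C1 forms in the same step, and C3-C1 rises to a double bond. What stands on the right is `C[O:8]/[CH:1]=[CH:3]\F`, an alkene: C1 now bears the methoxy group and the former H3, and C3 bears the fluorine and one hydrogen.

In this class one molecule passes through the saddle point; level, geometries and harmonic frequencies: B3LYP-D3(BJ)/def2-SVP; an ideal gas, 298.15 K, 1 atm; barriers count from the reactant at its lowest located minimum. Added here are the changes in zero-point energy and thermal enthalpy and the entropy term, which is minus the temperature times the change in entropy. The barrier goes from 18.3 kcal/mol in electronic energy to 16.3 kcal/mol in free energy: by -2.0 kcal/mol. Four in five of 117 counted reactions of the class show a correction from -2.6 kcal/mol to -0.8 kcal/mol, median -1.6 kcal/mol; here it lies inside that range. For a further reaction of the class: its electronic barrier less 1.6 kcal/mol, margin 1.0 kcal/mol: enough in at least four of five counted reactions. Here: 16.7 kcal/mol with the median correction, 16.3 kcal/mol by the calculation: 0.4 kcal/mol apart, inside the margin.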